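`COc1ccc([N+:2]([C-:8](C)[CH:7]=[CH2:9])=[CH2:4])cc1`

A: Start at N2, which carries the formal plus charge. Three groups sit on it: an aryl ring with a methoxy group para to the nitrogen, the methylene end C4 on a double bond, and C8. C8 holds the formal minus charge, a methyl group and a vinyl group whose carbons are C7 and C9.

B: Then C9 is the terminal carbon of the vinyl group, and C4 is the methylene end. What is the step as drawn?

A: It is `COc1ccc([N+:2]([C-:8](C)[CH:7]=[CH2:9])=[CH2:4])cc1>>COc1ccc([N:2]2[C:8](C)=[CH:7][CH2:9][CH2:4]2)cc1`. The step drawn here, read from left to right, is a 1,5-electrocyclisation of a C-vinyl azomethine ylide.

B: Which bonds change in the drawing?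

A: C4-C9 forms, and a five-membered ring closes through N2, C8, C7, C9 and C4. C8-C7 rises to a double bond. C7-C9 drops to a single bond. N2-C4 drops to a single bond. The formal charges are gone in the product, where N2 still bears the aryl ring and C8 still bears the methyl group.

B: How high is the barrier to that ring closure, and how far does the number differ from level to level? Where do the structures come from?

A: The saddle point and the minima on both sides were optimised at B3LYP-D3(BJ)/def2-SVP, and every other level is a single point on those structures. Energies are given in electronic energy at B3LYP-D3(BJ)/def2-SVP in the gas phase and a barrier is counted from the reactant at its lowest located minimum, unless something else is named. For this closure the calculation has an 11.3 kcal/mol barrier above the reactant at its lowest located minimum, in electronic energy at B3LYP-D3(BJ)/def2-SVP in the gas phase.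

B: What does M06-2X/6-31G(d) give on those structures?

A: The ring closure comes with a 9.8 kcal/mol barrier above the reactant at its lowest located minimum, in electronic energy at M06-2X/6-31G(d)//B3LYP-D3(BJ)/def2-SVP in the gas phase.

B: And M06-2X/def2-TZVP?

A: The calculation arrives at an 11.8 kcal/mol barrier above the reactant at its lowest located minimum, in electronic energy at M06-2X/def2-TZVP//B3LYP-D3(BJ)/def2-SVP in the gas phase.

B: Next come the other two, PBE0-D3(BJ)/def2-SVP and ωB97X-D/def2-SVP.

A: The ring closure there has a 10.3 kcal/mol barrier above the reactant at its lowest located minimum, in electronic energy at PBE0-D3(BJ)/def2-SVP//B3LYP-D3(BJ)/def2-SVP in the gas phase. Beside it stands a 10.0 kcal/mol barrier above the reactant at its lowest located minimum, in electronic energy at ωB97X-D/def2-SVP//B3LYP-D3(BJ)/def2-SVP in the gas phase.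

B: Now the reaction energies, from the reactant to the ring.

A: The ring closure comes out with a reaction energy of -39.1 kcal/mol between the reactant and the product, each at its lowest located minimum, in electronic energy at B3LYP-D3(BJ)/def2-SVP in the gas phase. Next stands a reaction energy of -47.0 kcal/mol between the reactant and the product, each at its lowest located minimum, in electronic energy at M06-2X/6-31G(d)//B3LYP-D3(BJ)/def2-SVP in the gas phase, and then a reaction energy of -42.4 kcal/mol between the reactant and the product, each at its lowest located minimum, in electronic energy at M06-2X/def2-TZVP//B3LYP-D3(BJ)/def2-SVP in the gas phase. The remaining two levels give a reaction energy of -45.2 kcal/mol between the reactant and the product, each at its lowest located minimum, in electronic energy at PBE0-D3(BJ)/def2-SVP//B3LYP-D3(BJ)/def2-SVP in the gas phase and a reaction energy of -47.8 kcal/mol between the reactant and the product, each at its lowest located minimum, in electronic energy at ωB97X-D/def2-SVP//B3LYP-D3(BJ)/def2-SVP in the gas phase.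

B: Set each barrier against the level of the geometry itself. What is the shift at each level, and in which direction?

A: Take the levels in the order used so far. Set against B3LYP-D3(BJ)/def2-SVP, M06-2X/6-31G(d)//B3LYP-D3(BJ)/def2-SVP lowers the barrier, counted from the reactant at its lowest located minimum, by 1.5 kcal/mol; both barriers are in electronic energy in the gas phase.

B: The next one?

A: Set against B3LYP-D3(BJ)/def2-SVP, M06-2X/def2-TZVP//B3LYP-D3(BJ)/def2-SVP moves the barrier, counted from the reactant at its lowest located minimum, by 0.5 kcal/mol: the two values count as about the same; both barriers are in electronic energy in the gas phase.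

B: And the remaining two?

A: Set against B3LYP-D3(BJ)/def2-SVP, PBE0-D3(BJ)/def2-SVP//B3LYP-D3(BJ)/def2-SVP moves the barrier, counted from the reactant at its lowest located minimum, by 1.0 kcal/mol: the two values count as about the same; both barriers are in electronic energy in the gas phase. Set against B3LYP-D3(BJ)/def2-SVP, ωB97X-D/def2-SVP//B3LYP-D3(BJ)/def2-SVP lowers the barrier, counted from the reactant at its lowest located minimum, by 1.3 kcal/mol; both barriers are in electronic energy in the gas phase.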